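Look at what sits on the reacting atoms in `CC(=O)O/[CH:4]=[CH:5]/[CH:8]=[CH:7]/C.N#C[C:6]#[CH:9]>>CC(=O)O[C@H:4]1[CH:5]=[CH:8][C@@H:7](C)[C:6](C#N)=[CH:9]1`. The step drawn here, read from left to right, is a Diels-Alder reaction with an alkyne as the dienophile.

The left-hand molecule is an open chain of four carbons in the order C4, C5, C8, C7, with double bonds at C4-C5 and C7-C8, joined through the single bond C5-C8. Each end of this diene carries one group beside its hydrogen: C4 bears an acetoxy group, attached through oxygen, and C7 bears a methyl group. The inner carbons, C5 and C8, carry one hydrogen each. The partner holds three carbons and a nitrogen, and its carbon-carbon triple bond runs between C6 and C9. C6 bears a cyano group, and C9 bears a hydrogen. The two ends of the alkyne carry different groups, as do the two ends of the diene.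

The drawing pairs those ends in one way. C7-C6 forms, joining the carbon with the methyl group to the carbon with the cyano group, and C4-C9 forms, joining the carbon with the acetoxy group to the carbon with the hydrogen. In the same step C4-C5 drops to a single bond, C7-C8 drops to a single bond, C5-C8 rises to a double bond, and C6-C9 drops to a double bond. No bond inside the acetoxy, methyl or cyano group changes.

What is new in the product is a six-membered carbon ring. C4 and C7 are now stereocentres, each holding its group and one hydrogen, while C6 carries the cyano group on a ring double bond and C9 carries its hydrogen on the same double bond.

In this class two molecules meet at the saddle point; level, geometries and harmonic frequencies: B3LYP-D3(BJ)/def2-SVP, gas phase; both barriers count from the separated molecules. Vibrations keep half a quantum each even at absolute zero: the zero-point energy; its change on the way to the saddle point goes into the barrier. This reaction's barrier: 10.7 kcal/mol in electronic energy, 11.6 kcal/mol with zero-point energy; the correction is +0.9 kcal/mol. In the 78 reactions counted for this class the median correction is +1.0 kcal/mol, four in five from +0.6 kcal/mol to +1.2 kcal/mol. Adding 1.0 kcal/mol to the electronic barrier of each of these reactions gave the one with zero-point energy to within 0.4 kcal/mol in at least four cases in five: the margin to keep. Here: 11.7 kcal/mol by the sum, 11.6 kcal/mol by the calculation: 0.1 kcal/mol apart, inside the margin. B3LYP-D3(BJ)/def2-SVP puts this step's electronic barrier too low: on the same geometries ωB97M-V/def2-TZVP gives 17.9 kcal/mol.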